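Problem. The three-membered ring ketone `C=C1C(=O)C1NC` opens to the open-chain amide `C=C=CC(=O)NC` in the step `C=[C:2]1[C:9](=O)[CH:6]1[NH:1]C>>C=[C:2]=[CH:6][C:9](=O)[NH:1]C`. How high is the barrier of this step, and what is its reaction energy? For the convention of the answer: energies are given in electronic energy at B3LYP-D3/TZVP in the gas phase, unless something else is named, and a barrier is counted from the reactant as the data set optimised it on its own. Bond orders and charges are ours, at B3LYP-D3(BJ)/def2-SVP on the geometries of the RGD1 data set; the energies are that set's own, at B3LYP-D3/TZVP; the set assigned the saddle point to this reaction with a trained classifier, and it reports no path followed from it at a DFT level. The data set lists this step in the opposite direction: the side told here as the reactant is the one that it lists as the product, and the barrier told here is counted from the data set's own energies of the saddle point and of that side.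

Solution. The drawn structures are read before anything is asked of the calculation. In the reactant, C2, C9 and C6 make up a ring of three carbon atoms. C2 carries a methylene group outside the ring, C9 is the carbonyl carbon, and C6 carries one hydrogen and the methylamino nitrogen N1. In the product there is no ring. C2 is the middle carbon of an allene, C6 is bonded to C2 and to C9, and N1 is bonded to C9, so the carbonyl group has become part of an amide. Setting the two pictures side by side gives the list of changes. C9-C2 breaks, and that opens the ring. N1-C6 breaks and N1-C9 forms, so the nitrogen changes its place from one ring carbon to the neighbouring one. C6-C2 rises to a double bond. The reacting atoms N1, C6, C2 and C9 form a ring of four atoms at the transition state.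

The questions to be answered are how the nitrogen is shared between C6 and C9 at the saddle point, how much of the ring bond remains there, and what the whole rearrangement costs.

The forecaster reasoned that the lone pair of N1 would attack C9 as an amine attacks a carbonyl group. It pictured a bridged arrangement in which the nitrogen would be partly bonded to both carbons. Because the attack was thought to come first, the forecaster expected the new bond to be close to a covalent length, and it expected the old bond to C6 to be clearly stretched. On the energy, the forecaster argued that opening the ring and making the amide should help, but it thought that three bonds changing at once in a bridged geometry would keep the barrier from being small.

The geometry comes next. The saddle point shows C9-C2 at 2.53 Å and N1-C6 at 1.64 Å and N1-C9 at 1.60 Å at the transition state. On the new bond to nitrogen: the forecast of 1.70 Å for N1-C9 was 0.10 Å too long, which counts as a hit. On the old bond to nitrogen: the forecast of 1.95 Å for N1-C6 was 0.31 Å too long. The two distances from nitrogen can be set against each other directly: N1-C6 at the transition state, 1.64 Å, is longer than N1-C9, 1.60 Å.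

Lengths say where the atoms are; how much bonding is left is a separate question. For what comes next, bond orders are Wiberg bond orders in the IAO basis and charges are IAO charges, at B3LYP-D3(BJ)/def2-SVP on the data set's geometries. The calculation gives an N1-C6 bond order of 0.71 at the transition state and an N1-C9 bond order of 0.71. For the ring bond it gives a C9-C2 bond order of 0.25, and for the bond that becomes part of the allene, a C6-C2 bond order of 1.22. Each value can be set against the change that the bond undergoes between reactant and product: C9-C2 has made 75% of its change in bond order, N1-C9 has made 59% of its change in bond order, and N1-C6 has made 28% of its change in bond order. On the ring bond and the new bond to nitrogen: C9-C2 is further along than N1-C9 at the transition state. On the position of the saddle point as a whole: the three forming and breaking bonds have made 54% of their change in bond order on average at the transition state, and this is a central transition state. The charges at the two ends of the opened ring bond come out as 0.35 e on C9 at the transition state and -0.29 e on C2.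

Now the energies. For the climb the calculation gives a barrier in electronic energy at B3LYP-D3/TZVP in the gas phase (above the reactant as the data set optimised it on its own) that comes to 47.8 kcal/mol. On that height: the blind forecast of 30.0 kcal/mol for the barrier in electronic energy at B3LYP-D3/TZVP in the gas phase (above the reactant as the data set optimised it on its own) was 17.8 kcal/mol too low. Between the two sides the calculation gives a reaction energy of -46.9 kcal/mol in electronic energy at B3LYP-D3/TZVP in the gas phase (between the molecules of the two sides, each as the data set optimised it on its own). For the way back it gives a reverse barrier in electronic energy at B3LYP-D3/TZVP in the gas phase (above the product as the data set optimised it on its own) that comes to 94.6 kcal/mol.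

The answer: a barrier of 47.8 kcal/mol in electronic energy at B3LYP-D3/TZVP in the gas phase (above the reactant as the data set optimised it on its own); a reaction energy of -46.9 kcal/mol in electronic energy at B3LYP-D3/TZVP in the gas phase (between the molecules of the two sides, each as the data set optimised it on its own).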